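`C[C@@H:5](N)[CH2:1][C@@:4](C)(N)[OH:2]`

The ring of atoms in which the bonds change holds four atoms at the saddle point, C5, C1, O2 and C4, in the step drawn as `C[C@@H:5](N)[CH2:1][C@@:4](C)(N)[OH:2]>>C[C@@H:5](N)[C@@:4](C)(N)[CH2:1][OH:2]`. In this step a carbon-carbon bond forms, a carbon-oxygen bond forms, a carbon-carbon bond breaks and a carbon-oxygen bond breaks; the steps of its class, steps that start from one molecule, taken from two public data sets and computed anew, all share this pattern of bonds between the same elements. Of a structure only the changing bonds, and which of them have an atom in common, decide on membership; 10 non-hydrogen atoms is the largest member's size.

The reactant is a single open-chain molecule. Three of the four reacting atoms are carbon and one is oxygen. C5 carries a methyl group, an amino group and one hydrogen, and it is bonded to the methylene carbon C1. C1 bears two hydrogens and is also bonded to C4. C4 bears no hydrogen: it carries a methyl group, an amino group and the hydroxyl oxygen O2, so one carbon holds both nitrogen and oxygen. C4 and C5 are both stereocentres, each drawn with a defined configuration. At C1, C5-C1 breaks and C1-O2 forms; at C4, C4-O2 breaks and C4-C5 forms. The product has an amino group on each of the neighbouring carbons C4 and C5, and its chain ends in a hydroxymethyl group made up of C1 and O2. C4 now bears three carbon neighbours and an amino group, and C5 bears C4 in the place of C1.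

B3LYP-D3(BJ)/def2-SVP, gas phase, for energies, geometries and harmonic frequencies alike; in this class one molecule passes through the saddle point, and both barriers count from the minimum at the reactant end of the path. The zero-point energy is the vibrational energy left at absolute zero; the saddle point's share less the starting point's is added to the electronic barrier. This step's barrier goes from 95.8 kcal/mol in electronic energy to 91.3 kcal/mol with zero-point energy: by -4.5 kcal/mol. Among 92 steps of this class the correction runs from -5.2 kcal/mol to -3.1 kcal/mol in four cases of five, with -4.3 kcal/mol as its median; the step told here lies inside that range. With 4.3 kcal/mol taken off, the electronic barrier met the barrier with zero-point energy within 1.2 kcal/mol in at least four of five counted steps; the same serves for a further step of the class. The rule's answer for this step is 91.5 kcal/mol, the calculated barrier 91.3 kcal/mol; they part by 0.2 kcal/mol: inside the margin.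

How often such an estimate holds was counted on some computed cases of the class; for further cases it may hold less often.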